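`COc1cccc[n:4]1.CC[C@@H:9](C)[Cl:7]`

Let us begin with what sits where on the board. The ring has six atoms, and one of them is a nitrogen. That nitrogen is N4, and the ring carbon beside it carries a methoxy group. The other ring carbons carry only hydrogens. In the other partner C9 carries a hydrogen, a methyl group, an ethyl group and Cl7. We write the reaction as `COc1cccc[n:4]1.CC[C@@H:9](C)[Cl:7]>>CC[C@H:9](C)[n+:4]1ccccc1OC.[Cl-:7]`. Two bonds change: N4-C9 forms and C9-Cl7 breaks. On the right of the arrow N4 bears a formal positive charge, and Cl7 stands alone as chloride. As drawn, from left to right, this step is a Menshutkin-type alkylation of an azine at nitrogen by an alkyl halide.

What should we anticipate from these groups alone? The forecaster reasoned that the methyl and ethyl groups on C9 would raise the barrier. It thought that the methoxy group beside N4 would stand where the incoming alkyl fragment would have to sit, and that this would raise the barrier further. The forecaster argued that neutral partners parting into ions should pass a late transition state. It expected C9-Cl7 to change before N4-C9. It pictured a single stage with no intermediate.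

Now we turn to the calculation. Unless something else is named, an energy here is an electronic energy at B3LYP-D3(BJ)/ma-def2-SVP (with p functions on hydrogen) in a conductor-like polarizable continuum model of acetonitrile, and a barrier is counted from the complex of the two partners; the geometries were optimised in that medium too. Bond orders are Wiberg bond orders in the IAO basis and charges are IAO charges.

On the way up we keep our eyes on N4, C9 and Cl7: 23% into the stretch of the path in which the bonds change, the electronic energy at B3LYP-D3(BJ)/ma-def2-SVP (with p functions on hydrogen) in a conductor-like polarizable continuum model of acetonitrile stands at 14.9 kcal/mol above the complex of the two partners; N4-C9 is 2.59 Å long (bond order 0.07), C9-Cl7 is 2.28 Å long (0.59).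

Where does the transition state lie? The transition state lies at 43% of the stretch of the path in which the bonds change. The blind forecast that the transition state would be late does not hold: judged by how far the bond changes have come, the transition state is central.

And how high does it stand? The climb comes out as a 17.6 kcal/mol barrier in electronic energy above the complex of the two partners at B3LYP-D3(BJ)/ma-def2-SVP (with p functions on hydrogen) in a conductor-like polarizable continuum model of acetonitrile. Beside that barrier we set a 25.0 kcal/mol barrier in electronic energy above the complex of the two partners at ωB97M-V/def2-TZVP//B3LYP-D3(BJ)/ma-def2-SVP (with p functions on hydrogen) in a conductor-like polarizable continuum model of acetonitrile. On the height of the saddle, the blind forecast of 31.0 kcal/mol for the barrier in electronic energy above the complex of the two partners at B3LYP-D3(BJ)/ma-def2-SVP (with p functions on hydrogen) in a conductor-like polarizable continuum model of acetonitrile lies 13.4 kcal/mol over the calculated value.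

Do N4-C9 and C9-Cl7 change together, or one after the other? At the transition state, N4-C9 is less advanced than C9-Cl7. Measured along the path, C9-Cl7 reaches half of its change at 34% of the stretch of the path in which the bonds change, and N4-C9 reaches half of its change at 64% of that stretch. As for the sequence of the two bonds, the blind forecast that C9-Cl7 would change before N4-C9 along the path holds: along the path N4-C9 lags behind C9-Cl7. The forecast that the path would run in one stage holds: the path runs in one stage.

We go on along the path and look once more at N4, C9 and Cl7: 99% into the stretch of the path in which the bonds change, the electronic energy at B3LYP-D3(BJ)/ma-def2-SVP (with p functions on hydrogen) in a conductor-like polarizable continuum model of acetonitrile stands at 4.9 kcal/mol below the complex of the two partners; N4-C9 is 1.68 Å long (bond order 0.81), C9-Cl7 is 3.16 Å long (0.02). At 99% of that stretch the path is not yet at its end: the energy there lies 12.3 kcal/mol above the minimum at the product end of the path. The calculation gives a reaction energy of -17.2 kcal/mol in electronic energy between the minima at the two ends of the path at B3LYP-D3(BJ)/ma-def2-SVP (with p functions on hydrogen) in a conductor-like polarizable continuum model of acetonitrile. This step's reaction energy is better taken from ωB97M-V/def2-TZVP, which on the same geometries gives -9.7 kcal/mol.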